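What can be read off the drawing before any number is asked for? The reactant is `[H]/N=[N:5]/[C:8](=N\[H])[O:9][CH3:2]`. C8 carries three groups: the diazene nitrogen N5, an imine nitrogen with its hydrogen, and the oxygen O9. O9 in turn bears the methyl carbon C2. N5 is doubly bonded to a second nitrogen that holds a hydrogen. The products are `[H]/N=[N:5]/[CH3:2]` and `N=[C:8]=[O:9]`.

Which bonds have to change? C2-N5 forms. C2-O9 breaks. C8-N5 breaks. The reacting atoms N5, C8, O9 and C2 form a ring of four atoms at the transition state.

What would one expect from the structures alone? The forecaster reasoned that the methyl carbon would have to bond to the departing oxygen and the incoming nitrogen from the same side, at a sharp angle. It reasoned that such an arrangement should cost much energy, and it expected a barrier like those of related methyl shifts from oxygen to nitrogen. The forecaster judged the methyl transfer to be the hard event, so C2-O9 should be strongly stretched at the saddle point. For C8-N5 the forecaster argued that N5 would have to stay near C8 in order to reach C2. It therefore expected a moderate stretch of that bond, and it guessed that C2-O9 would be the further along of the two by change in bond order.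

Bond orders (Wiberg, IAO basis) and IAO charges are ours, at B3LYP-D3(BJ)/def2-SVP on the geometries of the RGD1 data set. The saddle point and the energies are that set's own: electronic energies at B3LYP-D3/TZVP in the gas phase, each side as the set optimised it, each molecule on its own. The set assigned the saddle point to this reaction with a trained classifier, and it reports no path followed from it at a DFT level.

How long are the three bonds at the saddle point? The optimised structure has lengths of 2.14 Å for C2-N5 and 2.10 Å for C2-O9 and 1.52 Å for C8-N5 at the transition state. On the bond from methyl carbon to oxygen: the forecast of 2.00 Å for C2-O9 is 0.10 Å shorter than the calculated value and counts as a hit. The forecast of 1.60 Å for C8-N5 is 0.08 Å longer than the calculated value and counts as a hit.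

Lengths alone do not say how far a bond has changed, so what do the bond orders show? The bond order of C2-O9 at the transition state, 0.40, is smaller than that of C8-N5, 0.83. In shares of the whole change, C2-O9 has made 58% of its change in bond order at the transition state, and C8-N5 has made 20% of its change in bond order. Now the two breaking bonds side by side. The blind forecast that C2-O9 would be further along than C8-N5 at the transition state holds: at the transition state, C2-O9 is further along than C8-N5. What of the new bond? C2-N5 has made 39% of its change in bond order at the transition state, and at the transition state, C2-N5 is less advanced than C2-O9.

Which side does the saddle point look like? The three forming and breaking bonds have made 39% of their change in bond order on average at the transition state, and the saddle point is early.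

How high is the climb? The calculation finds a barrier above the reactant that comes to 55.5 kcal/mol. As for its height, the blind forecast of 62.0 kcal/mol for the barrier lies 6.5 kcal/mol over the calculated value. How do the two sides compare? Between them stands a reaction energy that comes to -12.4 kcal/mol. The way back has a 67.9 kcal/mol reverse barrier above the separate products.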